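Let us put one reaction on the board: `CO[C:2](=[CH2:7])[O:8][CH2:6][C:9](c1ccc(C#N)cc1)=[CH2:1]>>CO[C:2]([CH2:7][CH2:1][C:9](c1ccc(C#N)cc1)=[CH2:6])=[O:8]`. We start from a single molecule, `[CH2:7]=[C:2](OC)[O:8][CH2:6][C:9](=[CH2:1])c1ccc(C#N)cc1`, we end at a single product, `[CH2:6]=[C:9]([CH2:1][CH2:7][C:2](=[O:8])OC)c1ccc(C#N)cc1`, and between these two structures we have two rival paths. Reading the labels, both paths do the same thing to the atoms. The two methylene ends C7 and C1 are joined as C7-C1 forms, and O8-C6 breaks. In the same step, C2-O8 rises to a double bond, the carbonyl of the ester group in the product, and C6-C9 rises to a double bond as well. C7-C2 and C9-C1 each drop to a single bond. The reacting atoms make a ring of six atoms on both paths: C1, C9, C6, O8, C2 and C7. The aromatic ring with its cyano group stands on C9 and the methoxy group stands on C2, and both lie outside that ring.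

The fork, then, lies in the name of the shape. At the saddle point the six atoms lie roughly as in the chair form of cyclohexane on one path, and roughly as in the boat form on the other. How far have the changing bonds come at each saddle point? How high is each barrier? And does anything in the geometry go along with those barriers?

We begin with the chair path, and for progress we need a yardstick: bond orders are Wiberg bond orders in the IAO basis, at B3LYP-D3(BJ)/def2-SVP. The chair saddle point has lengths of 2.36 Å for C7-C1 and 1.79 Å for O8-C6 at the chair transition state. On average the two forming and breaking bonds stand at 36% of their change in bond order. Alongside that we write a synchronicity of 0.84 at the chair transition state.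

Now the same look at the boat path. Its saddle point has lengths of 2.28 Å for C7-C1 and 1.72 Å for O8-C6 at the boat transition state. On average the two forming and breaking bonds stand at 38% of their change in bond order. Next to that we write a synchronicity of 0.98 at the boat transition state. Which of the two bonds has come further here? At the boat transition state, O8-C6 and C7-C1 are about equally far along.

With both geometries on the board we turn to energies, and we fix one convention: energies are given in electronic energy at ωB97M-V/def2-TZVP//B3LYP-D3(BJ)/def2-SVP in the gas phase and a barrier is counted from the reactant at its lowest located minimum, unless something else is named. How do the two paths compare from end to end? Here the reaction energy in electronic energy between the reactant and the product, each at its lowest located minimum at ωB97M-V/def2-TZVP//B3LYP-D3(BJ)/def2-SVP in the gas phase on the chair path, -37.0 kcal/mol, and that on the boat path, -37.2 kcal/mol, are about the same.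

Now the two barriers. From the chair path to the boat path the barrier in electronic energy above the reactant at its lowest located minimum at ωB97M-V/def2-TZVP//B3LYP-D3(BJ)/def2-SVP in the gas phase goes up by 4.3 kcal/mol, from 22.4 kcal/mol to 26.7 kcal/mol. We can write the verdict beside that gap: the chair path is favoured over the boat path, of the paths computed. A second pair of numbers stands beside these: the barrier in electronic energy above the reactant at its lowest located minimum at B3LYP-D3(BJ)/def2-SVP in the gas phase on the chair path, 18.3 kcal/mol, is lower than that on the boat path, 20.9 kcal/mol.

What sets the two transition states apart? We take it one question at a time. Where does each saddle point stand on its path? The transition state is early in both paths, and the mean share of their change in bond order that the two forming and breaking bonds have made at the chair transition state, 36%, and that at the boat transition state, 38%, are about the same. How evenly do the two bonds move on each path? The synchronicity at the chair transition state, 0.84, is smaller than that at the boat transition state, 0.98. That leaves the two distances themselves. For the bond that forms, C7-C1 at the chair transition state, 2.36 Å, is longer than that bond at the boat transition state, 2.28 Å. For the bond that breaks, O8-C6 at the boat transition state, 1.72 Å, is shorter than that bond at the chair transition state, 1.79 Å.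

Does the O8-C6 distance at the transition state go along with the barrier in this pair?

In this pair the lower barrier in electronic energy above the reactant at its lowest located minimum at ωB97M-V/def2-TZVP//B3LYP-D3(BJ)/def2-SVP in the gas phase goes with the longer O8-C6 distance at the transition state.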